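I start with the drawing: `C[Se@:2](=[O:3])[C@@:7]1(C2OCCO2)CCC[CH2:4]1>>C[Se:2][OH:3].C1C[C:7](C2OCCO2)=[CH:4]C1`. C7 is a carbon of a five-membered carbocycle. It carries the selenium atom Se2, and it also carries a second five-membered ring with two oxygens, attached through the carbon between those oxygens. Se2 bears a methyl group and O3. C4 is the ring neighbour of C7, a methylene carbon, and one of its hydrogens is H4.

Now the bonds. H4-O3 forms. H4-C4 breaks. C7-Se2 breaks. C4-C7 rises to a double bond. Se2-O3 drops to a single bond. Se2 keeps O3 and its methyl group and ends up in a separate product with H4.

As drawn, from left to right, this step is a selenoxide syn elimination.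

I take the structures as given: the saddle point and the minima on both sides were optimised at B3LYP-D3(BJ)/def2-SVP. Every other level here is a single point on those structures. What does going to B3LYP-D3(BJ)/6-31G(d) do to the barrier? What does going to M06-2X/def2-TZVP do? How high is the barrier at each level? What reaction energy stands at each?

I fix my terms now: unless the sentence names something else, read every energy as electronic energy at B3LYP-D3(BJ)/def2-SVP in the gas phase and every barrier as measured from the reactant at its lowest located minimum.

I begin with the level whose name differs from the geometry's own in the basis set alone. In electronic energy in the gas phase, the change from B3LYP-D3(BJ)/def2-SVP to B3LYP-D3(BJ)/6-31G(d)//B3LYP-D3(BJ)/def2-SVP raises the barrier, counted from the reactant at its lowest located minimum, by 1.9 kcal/mol. Next I take the level that differs in both parts of its name. In electronic energy in the gas phase, the change from B3LYP-D3(BJ)/def2-SVP to M06-2X/def2-TZVP//B3LYP-D3(BJ)/def2-SVP raises the barrier, counted from the reactant at its lowest located minimum, by 6.1 kcal/mol.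

Now I write down the heights themselves. Level after level on the same structures (the saddle point and the minima on both sides, from B3LYP-D3(BJ)/def2-SVP), the barrier in electronic energy above the reactant at its lowest located minimum in the gas phase reads 16.4 kcal/mol at B3LYP-D3(BJ)/def2-SVP, 18.3 kcal/mol at B3LYP-D3(BJ)/6-31G(d) and 22.5 kcal/mol at M06-2X/def2-TZVP.

My remaining question concerns the two sides as separate molecules: `C[Se@](=O)C1(C2OCCO2)CCCC1` on the left, `C[Se]O` and `C1=C(C2OCCO2)CCC1` on the right. I begin with the geometry's own level, where the calculation has a 4.6 kcal/mol reaction energy in electronic energy between the separate, relaxed molecules of the two sides at B3LYP-D3(BJ)/def2-SVP in the gas phase. Beside it I set a 6.2 kcal/mol reaction energy in electronic energy between the separate, relaxed molecules of the two sides at B3LYP-D3(BJ)/6-31G(d)//B3LYP-D3(BJ)/def2-SVP in the gas phase. The third entry in my notes is a 1.1 kcal/mol reaction energy in electronic energy between the separate, relaxed molecules of the two sides at M06-2X/def2-TZVP//B3LYP-D3(BJ)/def2-SVP in the gas phase.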